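`C=CC[N+:4](=[CH2:3])[O-:2].CO/[CH:5]=[CH:9]/C>>C=CC[N:4]1[CH2:3][C@@H:5](OC)[C@H:9](C)[O:2]1`

`C=CC[N+:4](=[CH2:3])[O-:2].C/[CH:9]=[CH:5]/CO>>C=CC[N:4]1[CH2:3][C@@H:5](CO)[C@H:9](C)[O:2]1`

One class holds both reactions shown: taken from left to right as drawn, either one is a 1,3-dipolar cycloaddition of a nitrone to an alkene.

Both reactions start from the same nitrone: N4 bears an allyl group and a positive formal charge, is double-bonded to the methylene carbon C3 and single-bonded to O2, and O2 bears a negative formal charge. The second molecule on each left-hand side is an alkene with a C5-C9 double bond and a methyl group on C9. Each right-hand side holds one neutral molecule, a five-membered ring that runs from N4 through C3, C5, C9 and O2 back to N4. The ring has two bonds that the left-hand side lacks: C3-C5 and O2-C9. C3-N4 drops to a single bond, C5-C9 drops to a single bond, and the formal charges on N4 and O2 are gone. The one changed group sits on C5, an atom whose bonds change, on both sides of each reaction. In the methoxy member, the oxygen of a methoxy group is bonded directly to C5. In the hydroxymethyl member, a methylene carbon stands between C5 and the hydroxyl oxygen. On the right-hand side, C5 is the ring carbon bonded to C3 and C9.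

Two reaction energies within 1.0 kcal/mol of each other are too close to call; otherwise the more negative one is named as the lower; one definition serves both members: right-hand side less left-hand side, taken between the separate, relaxed molecules of the two sides; reactants and products keep the structures optimised at B3LYP-D3(BJ)/def2-SVP, at whichever level their energy is computed; the reaction energies compared are electronic ones, for the gas phase.

Taken at B3LYP-D3(BJ)/def2-SVP, the reaction energy is -30.4 kcal/mol in the methoxy member's case and -36.4 kcal/mol in the hydroxymethyl member's; the difference comes to 6.0 kcal/mol, and the lower value belongs to the hydroxymethyl member.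

The methoxy member's reaction energy at B3LYP-D3(BJ)/def2-TZVP amounts to -23.6 kcal/mol, the hydroxymethyl member's to -27.7 kcal/mol; the hydroxymethyl member's reaction energy is the lower of the two, by 4.1 kcal/mol.

On paper, the hydroxymethyl member's reaction forwards and the methoxy member's backwards add up to an exchange, whose energy is the hydroxymethyl member's reaction energy less the methoxy member's.

The methoxy member's reaction energy shifts by +6.8 kcal/mol between B3LYP-D3(BJ)/def2-SVP and B3LYP-D3(BJ)/def2-TZVP; the hydroxymethyl member's shifts by +8.7 kcal/mol; the difference between the two changes by 1.9 kcal/mol, from -6.0 kcal/mol to -4.1 kcal/mol.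

For this class the count runs over 542 pairs, which draw on 654 reactions: one reaction energy shifts by 7.4 kcal/mol and a pair's difference by 0.6 kcal/mol (median sizes); in eight pairs out of ten the difference changes by 1.2 kcal/mol at most; 389 pairs can be ranked at B3LYP-D3(BJ)/def2-SVP, and at B3LYP-D3(BJ)/def2-TZVP the ranking is unchanged in 358, reversed in none and lost, as too close, in 31; this pair is one of the pairs counted for the class.

For one more pair from the class, take the difference as it stands at B3LYP-D3(BJ)/def2-SVP and use that value at B3LYP-D3(BJ)/def2-TZVP: eight pairs out of ten stay within 1.2 kcal/mol; of the 389 ranked pairs the ranking survives in 358; a difference changes by 0.6 kcal/mol in the median, a reaction energy on its own shifts by 7.4 kcal/mol: at least twice as much; the counts compare one setting with the other and give no verdict on either level.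

Carried over unchanged, this pair's difference would be off by 1.9 kcal/mol, outside the 1.2 kcal/mol allowed; the ranking is the same both times: the hydroxymethyl member lies lower at B3LYP-D3(BJ)/def2-SVP and at B3LYP-D3(BJ)/def2-TZVP.

How often such an estimate holds was counted on some computed cases of the class; for further cases it may hold less often.

On the same geometries the more reliable ωB97M-V/def2-TZVP gives reaction energies of -34.7 kcal/mol for the methoxy member and -38.9 kcal/mol for the hydroxymethyl member.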